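`[H]/N=[C:4](\C)[CH:11](O)[C:2](=[O:8])[NH2:5]>>O[CH:11]=[C:2]=[O:8].[H]/N=[C:4](\C)[NH2:5]` is the first reaction, and `[H]/[N:12]=[C:3](C)/[CH:9]=[N:6]\C>>C[n:6]1[nH:12][c:3](C)[cH:9]1` is the second reaction. Do their barriers keep the same order, and the same distance from each other, when one goes from electronic energy to free energy?

Take the first reaction, read from the left. The starting material `[H]/N=[C:4](\C)[CH:11](O)[C:2](=[O:8])[NH2:5]` is a short chain with three functional groups on three neighbouring carbons. C4 is an imine carbon: it is double-bonded to a nitrogen that carries one hydrogen, and it bears a methyl group. Next to it sits C11, a carbon with one hydrogen and a hydroxyl group. C11 is joined in turn to C2, the carbonyl carbon of a primary amide, where O8 is the carbonyl oxygen and N5 the amino nitrogen with its two hydrogens. What happens is a transfer of the amino group from one end of the chain to the other. N5 lets go of the carbonyl carbon: C2-N5 breaks. It attaches itself to the imine carbon: C4-N5 forms. In the same step C11-C4 breaks, and the chain comes apart at the point where the imine carbon was joined to the hydroxyl-bearing carbon. C11-C2 rises to a double bond. Two bonds break and one forms. The result is `O[CH:11]=[C:2]=[O:8]`, a ketene that carries the hydroxyl group on C11 and keeps O8 on C2, and `[H]/N=[C:4](\C)[NH2:5]`, an amidine in which C4 now carries the imine nitrogen, the methyl group and N5. New at the end are the cumulated double bonds of the ketene and the carbon with two nitrogens on it; gone are the amide and the carbon chain that linked it to the imine. At the saddle point four of the five labelled atoms, C4, C11, C2 and N5, form a ring, and O8 stands outside it.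

Now the second reaction. Its starting material `[H]/[N:12]=[C:3](C)/[CH:9]=[N:6]\C` is a chain of four atoms with a nitrogen at each end and two carbons in the middle, and it contains two carbon-nitrogen double bonds joined by a single bond. N12 carries a hydrogen and is double-bonded to C3, which bears a methyl group. C3 is joined to C9, a carbon with one hydrogen, and C9 is double-bonded to N6, which bears the other methyl group. The two nitrogen ends meet: N6-N12 forms. No bond of the chain breaks outright. The double bonds shift instead. C3-N12 drops to a single bond, C9-N6 drops to a single bond, and C3-C9 rises to a double bond. The product `C[n:6]1[nH:12][c:3](C)[cH:9]1` is a ring of four atoms, two nitrogens side by side and two carbons. Both methyl groups and the hydrogen on nitrogen are still in place. New at the end are a nitrogen-nitrogen bond, which the starting material lacks, and a carbon-carbon double bond inside the ring. At the saddle point the reacting atoms N12, C3, C9 and N6 form a ring of four atoms.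

Side by side, the drawings share several things. Each starting material contains an imine whose nitrogen carries a hydrogen and whose carbon carries a methyl group. In each, a nitrogen reaches across the chain and makes a new bond, and in each the atoms involved draw up into a ring of four at the saddle point. The differences are plain too. The first reaction makes a carbon-nitrogen bond and gives up a carbon-nitrogen and a carbon-carbon bond; the second reaction makes a nitrogen-nitrogen bond and reshuffles its double bonds. The first reaction has a hydroxyl group and an amide carbonyl, the second reaction has no oxygen at all. The ring of the first reaction exists only at the saddle point and is gone in the products, while the ring of the second reaction is the product. Counting molecules and checking the hydrogens, the first reaction turns one molecule into two, the second reaction one into one; in neither is a hydrogen among the atoms whose bonds form or break.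

Now to the barriers. All barriers here stand at ωB97M-V/def2-TZVP on geometries from B3LYP-D3(BJ)/def2-SVP in the gas phase; each barrier is counted from the minimum at the reactant end of the path. Zero-point and thermal terms come from a frequency calculation at B3LYP-D3(BJ)/def2-SVP, at 298.15 K. The first reaction's barrier in kcal/mol: electronic energy 75.8; with zero-point energy 73.1; enthalpy 72.6; free energy (harmonic, 1 atm) 74.0; free energy (low modes after Grimme, 1 M) 73.7. The second reaction's barrier in kcal/mol: electronic energy 70.9; with zero-point energy 69.4; enthalpy 69.0; free energy (harmonic, 1 atm) 70.4; free energy (low modes after Grimme, 1 M) 70.1. Moving the standard state from 1 atm to 1 M leaves both free-energy barriers as they are: in each reaction one species goes in and one saddle point comes out. What is left of the last step once the standard state is set aside, about -0.3 in the first reaction and about -0.4 kcal/mol in the second, is the low modes' treatment after Grimme.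

For the hydroxy amide splitting into ketene and amidine, among the 518 reactions in which one molecule ends as more, with no hydrogen among the atoms whose bonds form or break, whose changing bonds close a ring of four, the zero-point step has a median of -2.6 and its first and last tenth at -3.6 and -1.6 kcal/mol: the first reaction's, -2.7 kcal/mol, lies between these two tenths. For the diimine chain becoming a ring, among the 2,376 reactions in which one molecule stays one, with no hydrogen among the atoms whose bonds form or break, whose changing bonds close a ring of four, the zero-point step has a median of -1.7 and its first and last tenth at -3.2 and -0.7 kcal/mol: the second reaction's, -1.5 kcal/mol, lies between these two tenths. Setting the fragmentation beside the ring closure, adding zero-point energy moves the first reaction's barrier by -2.7 and the second reaction's by -1.5 kcal/mol: the first reaction's step is the lower by 1.2 kcal/mol. In the hydroxy amide and in the diimine, the first reaction has eight modes above 2,500 cm-1 in the reactant and seven at the saddle point; the second has eight and eight; in both the first count equals the number of bonds to hydrogen atoms. Split by mode for the fragmentation and the ring closure, of the two zero-point steps the modes above 2,500 cm-1 give -5.3 in the first reaction and -0.3 kcal/mol in the second reaction, 5.0 kcal/mol apart, the lower in the first reaction; all other modes together give +2.6 and -1.2 kcal/mol. With a fragmentation set against a ring closure, as in 62 of 100 pairs of this kind, the reaction whose molecule ends as more has the lower zero-point step. And on the opening question about the hydroxy amide and the diimine, the first reaction's barrier is the higher in both: by 4.9 kcal/mol in electronic energy and by 3.6 kcal/mol in free energy (low modes after Grimme, 1 M), a gap narrower by 1.3 kcal/mol.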